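`c1ccc([C:7]2=[N:6][C@@H:9](c3ccco3)[CH2:2]2)cc1>>c1ccc([C:7](/[N:6]=[CH:9]\c2ccco2)=[CH2:2])cc1`

`c1ccc([C:7]2=[N:6][C@H:9](C3CC3)[CH2:2]2)cc1>>c1ccc([C:7](/[N:6]=[CH:9]\C2CC2)=[CH2:2])cc1`

Taken from left to right as drawn, each of the two reactions is a four-electron ring opening of a 1-azetine.

The 2-furyl member and the cyclopropyl member share a phenyl group on C7 and a methylene unit at C2, and the atoms whose bonds change are the same four in both: C2, C7, N6 and C9. On the left-hand side of each reaction these atoms form a ring, joined in the sequence C7, N6, C9, C2 and back to C7. Within that ring the bond C7-N6 is drawn double, and the other three ring bonds are drawn single. On the right-hand side of each reaction the ring is gone, and the same atoms form an open chain that runs from the methylene carbon C2 through C7 and N6 to C9.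

C2-C9 breaks, and no new bond joins two atoms that were unconnected on the left. C2-C7 rises to a double bond, N6-C9 rises to a double bond, and C7-N6 drops to a single bond.

The one group that differs sits on C9, an atom whose bonds change. The 2-furyl member carries a ring of four carbons and one oxygen, attached through the carbon next to that oxygen. The cyclopropyl member carries a ring of three carbons. On the left-hand side this group stands on a ring atom that also bears one hydrogen and is bonded to N6 and C2. On the right-hand side it stands on the terminal carbon of the chain, at the end of the double bond N6-C9.

Only the level changes; the reaction energies stay electronic and in the gas phase; one definition serves both members: right-hand side less left-hand side, taken between the reactant and the product, each at its lowest located minimum; lower means more negative or less positive, and a lower member is named only where the two differ by more than 1.0 kcal/mol; the four numbers rest on the structures optimised at B3LYP-D3(BJ)/def2-SVP.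

At B3LYP/def2-SVP, -3.1 kcal/mol is computed as the reaction energy of the 2-furyl member, -3.3 kcal/mol as that of the cyclopropyl member; the two differ by 0.2 kcal/mol: too close to call.

For the reaction energy at B3LYP-D3(BJ)/def2-SVP the calculation returns -5.7 kcal/mol for the 2-furyl member and -4.6 kcal/mol for the cyclopropyl member; the 2-furyl member's reaction energy is the lower of the two, by 1.1 kcal/mol.

The cyclopropyl member's reaction energy less the 2-furyl member's equals the energy of an exchange on paper, in which the cyclopropyl member's reaction runs forwards and the 2-furyl member's backwards.

The step from B3LYP/def2-SVP to B3LYP-D3(BJ)/def2-SVP changes the reaction energy of the 2-furyl member by -2.6 kcal/mol and that of the cyclopropyl member by -1.3 kcal/mol: the difference goes from -0.2 kcal/mol to +1.1 kcal/mol, a change of 1.3 kcal/mol.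

For 399 counted pairs from 336 reactions of the class, this change of level shifts a reaction energy by 1.0 kcal/mol and the difference within a pair by 0.3 kcal/mol, median sizes; in eight pairs out of ten the difference changes by at most 0.7 kcal/mol; a lower member is named at B3LYP/def2-SVP in 312 pairs; at B3LYP-D3(BJ)/def2-SVP that member stays lower in 297, gives way in 1, and the call is too close in 14; the pairs counted for the class include this pair.

In the case of one more pair from this class, the difference at B3LYP-D3(BJ)/def2-SVP can be put equal to the one at B3LYP/def2-SVP, a rule that is off by 0.7 kcal/mol or less eight times out of ten; in 297 of the 312 ranked pairs the lower member stays the same; single reaction energies are shifted at least twice as much, 1.0 kcal/mol against 0.3 kcal/mol in the median; the 0.7 kcal/mol reflects how the differences scatter, not how accurate either level is.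

For this pair the rule is off by 1.3 kcal/mol, a miss outside the 0.7 kcal/mol that covers eight pairs in ten; the call is too close at B3LYP/def2-SVP; at B3LYP-D3(BJ)/def2-SVP the lower reaction energy belongs to the 2-furyl member.

How often such an estimate holds was counted on some computed cases of the class; for further cases it may hold less often.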